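The ketene `O=[C:5]=[C:2](Cl)Cl` carries two chlorine atoms on C2, and the neighbouring carbon, C5, bears the oxygen. The alkyne `[CH:3]#[C:6]C(C)(C)[N+](=O)[O-]` ends in a hydrogen at C3, while C6 carries a carbon that holds two methyl groups and a nitro group. The reaction as drawn is `O=[C:5]=[C:2](Cl)Cl.CC(C)([N+](=O)[O-])[C:6]#[CH:3]>>CC(C)([N+](=O)[O-])[C:6]1=[CH:3][C:5](=O)[C:2]1(Cl)Cl`. The step drawn here, read from left to right, is a [2+2] cycloaddition of a ketene with an alkyne to a cyclobutenone. Two bonds form, C2-C6 and C5-C3, and the product contains a ring of four carbon atoms. C2-C5 drops to a single bond, and C3-C6 stands in that ring as its double bond.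

How high is the barrier to this step, and what number does the saddle point give at each level of theory? The saddle point and the minima on both sides were optimised at B3LYP-D3(BJ)/def2-SVP, and every other level discussed here is a single point on those structures. Unless something else is named, an energy here is an electronic energy at B3LYP-D3(BJ)/def2-SVP in the gas phase and a barrier is counted from the separated molecules.

For the optimised saddle point, the calculation finds a barrier that comes to 10.3 kcal/mol above the separated molecules, in electronic energy at B3LYP-D3(BJ)/def2-SVP in the gas phase. The first single point delivers a barrier that comes to 18.6 kcal/mol above the separated molecules, in electronic energy at B3LYP/def2-SVP//B3LYP-D3(BJ)/def2-SVP in the gas phase. A second yields a barrier that comes to 7.8 kcal/mol above the separated molecules, in electronic energy at PBE0-D3(BJ)/def2-SVP//B3LYP-D3(BJ)/def2-SVP in the gas phase. The third single point has a barrier that comes to 17.5 kcal/mol above the separated molecules, in electronic energy at M06-2X/def2-TZVP//B3LYP-D3(BJ)/def2-SVP in the gas phase. A fourth returns a barrier that comes to 17.4 kcal/mol above the separated molecules, in electronic energy at ωB97M-V/def2-TZVP//B3LYP-D3(BJ)/def2-SVP in the gas phase. The fifth carries a barrier that comes to 15.8 kcal/mol above the separated molecules, in electronic energy at ωB97X-D/6-311+G(d,p)//B3LYP-D3(BJ)/def2-SVP in the gas phase.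

Now the other side of the step, the product `CC(C)(C1=CC(=O)C1(Cl)Cl)[N+](=O)[O-]`. What reaction energy belongs to each level? The optimised structures have a reaction energy that comes to -61.0 kcal/mol between the separate, relaxed molecules of the two sides, in electronic energy at B3LYP-D3(BJ)/def2-SVP in the gas phase. The first single point delivers a reaction energy that comes to -52.4 kcal/mol between the separate, relaxed molecules of the two sides, in electronic energy at B3LYP/def2-SVP//B3LYP-D3(BJ)/def2-SVP in the gas phase. A second yields a reaction energy that comes to -69.9 kcal/mol between the separate, relaxed molecules of the two sides, in electronic energy at PBE0-D3(BJ)/def2-SVP//B3LYP-D3(BJ)/def2-SVP in the gas phase. The third single point has a reaction energy that comes to -53.5 kcal/mol between the separate, relaxed molecules of the two sides, in electronic energy at M06-2X/def2-TZVP//B3LYP-D3(BJ)/def2-SVP in the gas phase. A fourth returns a reaction energy that comes to -57.1 kcal/mol between the separate, relaxed molecules of the two sides, in electronic energy at ωB97M-V/def2-TZVP//B3LYP-D3(BJ)/def2-SVP in the gas phase. The fifth carries a reaction energy that comes to -60.2 kcal/mol between the separate, relaxed molecules of the two sides, in electronic energy at ωB97X-D/6-311+G(d,p)//B3LYP-D3(BJ)/def2-SVP in the gas phase.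

How far does each single point stand from the level of the geometry, as regards the barrier? Taking them in the same order, set against B3LYP-D3(BJ)/def2-SVP, B3LYP/def2-SVP//B3LYP-D3(BJ)/def2-SVP raises the barrier, counted from the separated molecules, by 8.3 kcal/mol; both barriers are in electronic energy in the gas phase. For the second single point, set against B3LYP-D3(BJ)/def2-SVP, PBE0-D3(BJ)/def2-SVP//B3LYP-D3(BJ)/def2-SVP lowers the barrier, counted from the separated molecules, by 2.5 kcal/mol; both barriers are in electronic energy in the gas phase. With the third, set against B3LYP-D3(BJ)/def2-SVP, M06-2X/def2-TZVP//B3LYP-D3(BJ)/def2-SVP raises the barrier, counted from the separated molecules, by 7.2 kcal/mol; both barriers are in electronic energy in the gas phase. With the fourth, set against B3LYP-D3(BJ)/def2-SVP, ωB97M-V/def2-TZVP//B3LYP-D3(BJ)/def2-SVP raises the barrier, counted from the separated molecules, by 7.1 kcal/mol; both barriers are in electronic energy in the gas phase. For the fifth, set against B3LYP-D3(BJ)/def2-SVP, ωB97X-D/6-311+G(d,p)//B3LYP-D3(BJ)/def2-SVP raises the barrier, counted from the separated molecules, by 5.5 kcal/mol; both barriers are in electronic energy in the gas phase.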